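`C[C:4](C)=[C:3](O)/[N:7]=[CH:6]/C`

Let us start with the ring in which the bonds change. At the saddle point the reacting atoms form a ring of five: H6, C6, N7, C3 and C4. We draw the whole step as `C[C:4](C)=[C:3](O)/[N:7]=[CH:6]/C>>C[CH:4](C)[C:3](O)=[N+:7]=[C-:6]C`.

Now we read the reactant `C[C:4](C)=[C:3](O)/[N:7]=[CH:6]/C`. C6 carries H6 and a methyl group and is doubly bonded to N7. N7 is joined to C3, which bears the hydroxyl group. C3 is doubly bonded to C4, and C4 holds two methyl groups. The hydrogen travels from one end of this chain to the other. C6-H6 breaks. C4-H6 forms. In the drawing C3-C4 drops to a single bond, and C3-N7 rises to a double bond. What we are left with is `C[CH:4](C)[C:3](O)=[N+:7]=[C-:6]C`, where N7 is drawn with a formal positive charge and C6 with a formal negative charge.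

So much the structures tell us. The open questions concern energy. How high is the saddle point above the reactant? How does that height depend on the functional and the basis set we choose? What does the dispersion term do to it? Where does the product lie?

Before any energy goes on the board we fix our convention: what follows is electronic energy at B3LYP-D3(BJ)/def2-SVP in the gas phase wherever nothing else is named, with each barrier counted from the minimum at the reactant end of the path.

For the climb, the calculation gives a 52.2 kcal/mol barrier in electronic energy above the minimum at the reactant end of the path at B3LYP-D3(BJ)/def2-SVP in the gas phase. Next we keep those optimised structures and change only the method, and on the geometries optimised at B3LYP-D3(BJ)/def2-SVP, the saddle point's and those of the minima on both sides, the barrier in electronic energy above the minimum at the reactant end of the path in the gas phase comes to 52.7 kcal/mol at B3LYP/def2-SVP, 56.3 kcal/mol at M06-2X/def2-TZVP and 52.2 kcal/mol at B3LYP-D3(BJ)/def2-SVP.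

The product end comes next. The calculation gives a reaction energy of 28.5 kcal/mol in electronic energy between the minima at the two ends of the path at B3LYP-D3(BJ)/def2-SVP in the gas phase. With the dispersion term left out it gives a reaction energy of 27.7 kcal/mol in electronic energy between the minima at the two ends of the path at B3LYP/def2-SVP//B3LYP-D3(BJ)/def2-SVP in the gas phase. The other functional gives a reaction energy of 30.8 kcal/mol in electronic energy between the minima at the two ends of the path at M06-2X/def2-TZVP//B3LYP-D3(BJ)/def2-SVP in the gas phase.

Now the shifts of the barrier. According to the calculation, at B3LYP-D3(BJ)/def2-SVP, in electronic energy, the D3(BJ) dispersion term moves the barrier, counted from the minimum at the reactant end of the path, by 0.5 kcal/mol, which counts as about the same. For the other functional, going from B3LYP-D3(BJ)/def2-SVP to M06-2X/def2-TZVP//B3LYP-D3(BJ)/def2-SVP, in electronic energy in the gas phase, raises the barrier, counted from the minimum at the reactant end of the path, by 4.1 kcal/mol.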